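`O=C(C(F)(F)F)/[CH:3]=[S+:4]/[O-:7].FC(F)C[C:9]#[CH:1]`

Begin with the ring of five reacting atoms at the saddle point, C3, S4, O7, C1 and C9, and with the reaction that brings them there: `O=C(C(F)(F)F)/[CH:3]=[S+:4]/[O-:7].FC(F)C[C:9]#[CH:1]>>O=C(C(F)(F)F)[C@@H:3]1[S:4][O:7][CH:1]=[C:9]1CC(F)F`. The step drawn here, read from left to right, is a 1,3-dipolar cycloaddition of a sulfine (a thiocarbonyl oxide) to an alkyne. This sulfine has two forms, and this step starts from the one with the larger group on carbon across from the oxygen; its barrier and reaction energy count from that form alone.

What can you read off the drawing? In the sulfine `O=C(/[CH:3]=[S+:4]/[O-:7])C(F)(F)F`, C3 carries a carbonyl group with a trifluoromethyl group on it, C3 is double-bonded to S4, and S4 bears O7. In the alkyne `[CH:1]#[C:9]CC(F)F`, C9 and C1 share the triple bond, and C9 carries the difluoroethyl chain. Which bonds must form? Two of them: C3-C9 and O7-C1. C3-S4 drops to a single bond, and C9-C1 stands as a double bond in `O=C([C@@H]1SOC=C1CC(F)F)C(F)(F)F`, a five-membered ring of one sulfur, one oxygen and three carbons.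

Now to the energies. The saddle point and the minima on both sides were optimised at B3LYP-D3(BJ)/def2-SVP in the gas phase, and every other level you meet here is a single point on those geometries. How high is the barrier at each level, and how far does the number differ from one level to the next? What reaction energy does each level give? For all of this, energies are given in electronic energy at B3LYP-D3(BJ)/def2-SVP in the gas phase and a barrier is counted from the separated molecules, unless something else is named.

Take the shifts to begin with. Stay with the functional of the geometries and change only the basis set. Set against B3LYP-D3(BJ)/def2-SVP, B3LYP-D3(BJ)/def2-TZVP//B3LYP-D3(BJ)/def2-SVP raises the barrier, counted from the separated molecules, by 8.6 kcal/mol; both barriers are in electronic energy in the gas phase. Now keep the basis set of the geometries and change the functional. Set against B3LYP-D3(BJ)/def2-SVP, ωB97X-D/def2-SVP//B3LYP-D3(BJ)/def2-SVP raises the barrier, counted from the separated molecules, by 6.2 kcal/mol; both barriers are in electronic energy in the gas phase. Keep this second functional and change the basis set. Set against B3LYP-D3(BJ)/def2-SVP, ωB97X-D/6-311+G(d,p)//B3LYP-D3(BJ)/def2-SVP raises the barrier, counted from the separated molecules, by 9.1 kcal/mol; both barriers are in electronic energy in the gas phase. One last functional follows, on that same basis set. Set against B3LYP-D3(BJ)/def2-SVP, M06-2X/6-311+G(d,p)//B3LYP-D3(BJ)/def2-SVP raises the barrier, counted from the separated molecules, by 6.0 kcal/mol; both barriers are in electronic energy in the gas phase.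

What are the barriers themselves? Go through them in the same order. The calculation starts from a barrier of 10.9 kcal/mol at B3LYP-D3(BJ)/def2-SVP in the gas phase, in electronic energy, above the separated molecules. The same saddle point then carries a barrier of 19.5 kcal/mol at B3LYP-D3(BJ)/def2-TZVP//B3LYP-D3(BJ)/def2-SVP in the gas phase, in electronic energy, above the separated molecules. Next in line stands a barrier of 17.1 kcal/mol at ωB97X-D/def2-SVP//B3LYP-D3(BJ)/def2-SVP in the gas phase, in electronic energy, above the separated molecules. Then comes a barrier of 20.0 kcal/mol at ωB97X-D/6-311+G(d,p)//B3LYP-D3(BJ)/def2-SVP in the gas phase, in electronic energy, above the separated molecules. The last of the five is a barrier of 16.9 kcal/mol at M06-2X/6-311+G(d,p)//B3LYP-D3(BJ)/def2-SVP in the gas phase, in electronic energy, above the separated molecules.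

And the reaction energy of the step? The computed series opens with a -65.4 kcal/mol reaction energy at B3LYP-D3(BJ)/def2-SVP in the gas phase, in electronic energy, between the separate, relaxed molecules of the two sides. Next comes a -45.4 kcal/mol reaction energy at B3LYP-D3(BJ)/def2-TZVP//B3LYP-D3(BJ)/def2-SVP in the gas phase, in electronic energy, between the separate, relaxed molecules of the two sides. Beside it you can place a -69.9 kcal/mol reaction energy at ωB97X-D/def2-SVP//B3LYP-D3(BJ)/def2-SVP in the gas phase, in electronic energy, between the separate, relaxed molecules of the two sides. Then you read a -60.7 kcal/mol reaction energy at ωB97X-D/6-311+G(d,p)//B3LYP-D3(BJ)/def2-SVP in the gas phase, in electronic energy, between the separate, relaxed molecules of the two sides. The series closes with a -64.1 kcal/mol reaction energy at M06-2X/6-311+G(d,p)//B3LYP-D3(BJ)/def2-SVP in the gas phase, in electronic energy, between the separate, relaxed molecules of the two sides. Outside that comparison, ωB97M-V/def2-TZVP, which benchmarks usually find more accurate, gives this step a barrier of 22.9 kcal/mol and a reaction energy of -53.3 kcal/mol on the same geometries.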